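How high is the barrier in `C[C:7](=[NH:6])[O:8][CH2:1]/[CH:2]=[CH:3]/c1ccccc1F>>C[C:7]([NH:6][C@@H:3](c1ccccc1F)[CH:2]=[CH2:1])=[O:8]`, and what does its transition state look like?

On seeing these structures the forecaster pictured one cyclic transition state of six atoms, and it reasoned that both bond changes would run through the same loop.

As drawn, from left to right, this step is a [3,3]-sigmatropic rearrangement of an allylic imidate to an amide (the Overman type).

Let us read the drawing slowly, as you would at your desk with a pencil. In the reactant, O8 links C7 to C1, and N6 is double-bonded to C7. C2-C3 is the alkene, and C3 bears an aryl ring with an ortho fluorine. Walk round the atoms that take part: N6, C7, O8, C1, C2, C3, and back to N6 through the bond that forms. N6-C3 forms and O8-C1 breaks. The double bonds move as well: C7-O8 rises to a double bond, N6-C7 drops to a single bond, C1-C2 rises to a double bond and C2-C3 drops to a single bond.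

Now back to the forecaster's reasoning from that drawing. The forecaster judged the step exothermic because a carbon-nitrogen double bond and a weak carbon-oxygen single bond would be traded for the carbon-oxygen double bond of an amide and a carbon-nitrogen single bond. It reasoned that a benzylic C3 would stabilise partial positive charge as the carbon-oxygen bond loosened. It thought that the lost conjugation between alkene and ring would add a bit to the barrier. The forecaster pictured a ring that would tolerate charge separation at that terminus. From there it expected N6-C3 to be somewhat longer than O8-C1 at the transition state. The forecaster inferred a figure for the barrier from the exothermic step and that tolerant ring. It also expected a transition state that would be central overall, close to neither end of the path.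

Now let us go to the calculation and start with the geometry. At the saddle point the reacting atoms form a ring of six in a chair, lying roughly as in the chair form of cyclohexane and not as in its boat form. Follow the bond that breaks. The path opens with O8-C1 measuring 1.44 Å at the reactant end of the path. At the saddle point itself, the calculation has O8-C1 measuring 1.99 Å at the transition state. The forecast of 2.08 Å for O8-C1 came out 0.09 Å too long, which counts as a hit.

Now the bond that forms. The optimised structure shows N6-C3 measuring 2.17 Å. The forecast of 2.25 Å for N6-C3 came out 0.08 Å too long, which counts as a hit. The path closes on N6-C3 measuring 1.47 Å at the product end of the path. The saddle point has a single imaginary frequency of 438i cm-1. Of the stretching of the two forming and breaking bonds in the imaginary mode, O8-C1 makes up 57%.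

With the geometry in hand, we can ask about energies. Unless something else is named, an energy here is an electronic energy with zero-point energy at ωB97M-V/def2-TZVP on geometries from B3LYP-D3(BJ)/def2-SVP in the gas phase and a barrier is counted from the reactant at its lowest located minimum. Over the whole step the calculation settles on a reaction energy of -14.5 kcal/mol between the reactant and the product, each at its lowest located minimum, in electronic energy with zero-point energy at ωB97M-V/def2-TZVP//B3LYP-D3(BJ)/def2-SVP in the gas phase. For the climb to the saddle point, the computed answer is a barrier that comes to 39.3 kcal/mol above the reactant at its lowest located minimum, in electronic energy with zero-point energy at ωB97M-V/def2-TZVP//B3LYP-D3(BJ)/def2-SVP in the gas phase. The blind forecast of 26.0 kcal/mol for the barrier in electronic energy with zero-point energy above the reactant at its lowest located minimum at ωB97M-V/def2-TZVP//B3LYP-D3(BJ)/def2-SVP in the gas phase came out 13.3 kcal/mol too low.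

That leaves your second question, the look of the transition state. By bond order is meant the Wiberg bond order in the IAO basis, by charge the IAO charge, at B3LYP-D3(BJ)/def2-SVP. The two bonds that form and break stand at N6-C3 with a bond order of 0.32 at the transition state and O8-C1 with a bond order of 0.36. Around the ring, the oxygen and nitrogen side has C7-O8 with a bond order of 1.38 and N6-C7 with a bond order of 1.51. On the allyl side we find C1-C2 with a bond order of 1.46 and C2-C3 with a bond order of 1.41. How far have the bonds come? N6-C3 has made 33% of its change in bond order, and O8-C1 has made 60% of its change in bond order. O8-C1 is further along than N6-C3 at the transition state, with a synchronicity of 0.71 at the transition state. The two forming and breaking bonds have made 47% of their change in bond order on average at the transition state. The blind forecast that the transition state would be central holds: this is a central transition state.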